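`CC(C)/[CH:3]=[S+:5]/[O-:6].C/[CH:4]=[CH:9]/c1ccoc1`

Start with the ring of reacting atoms at the saddle point: five atoms, C3, S5, O6, C9 and C4, in `CC(C)/[CH:3]=[S+:5]/[O-:6].C/[CH:4]=[CH:9]/c1ccoc1>>CC(C)[C@H:3]1[S:5][O:6][C@H:9](c2ccoc2)[C@H:4]1C`. As drawn, from left to right, this step is a 1,3-dipolar cycloaddition of a sulfine (a thiocarbonyl oxide) to an alkene.

Note to self: go round the atoms one partner at a time. The sulfine `CC(C)/[CH:3]=[S+:5]/[O-:6]` supplies three of them in a row. C3 is its carbon, S5 is the middle atom, and O6 is the end atom. C3 is double-bonded to S5 and carries one hydrogen and an isopropyl group. S5 is drawn with a formal positive charge and O6 with a formal negative charge, and S5-O6 is drawn as a single bond.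

The alkene `C/[CH:4]=[CH:9]/c1ccoc1` supplies the other two atoms. C4 carries one hydrogen and a methyl group. C9 carries one hydrogen and a furan ring, attached through a ring carbon that has no bond to the furan oxygen. The double bond C4-C9 is drawn with the methyl group and the furan ring on opposite sides.

Now the bonds. Two bonds form: C3-C4 joins the sulfine carbon to the methyl-bearing alkene carbon, and O6-C9 joins the sulfine oxygen to the furan-bearing alkene carbon. C3-S5 drops to a single bond. C4-C9 drops to a single bond. S5-O6 is drawn single on both sides of the arrow, so the drawing gives it no change at all, and its change shows only in the computed bond orders.

The product `CC(C)[C@H:3]1[S:5][O:6][C@H:9](c2ccoc2)[C@H:4]1C` carries no formal charges. Its new ring runs C3, S5, O6, C9, C4 and back to C3, and that ring has five members. S5 now has two single bonds, one to C3 and one to O6. Each of the three ring carbons carries one hydrogen and one substituent: isopropyl on C3, methyl on C4, furan on C9. The product is drawn with a defined configuration at all three. The saddle point of this step is the endo one. Endo and exo go by the alkene's methyl group here, and not by its aryl group.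

The question for these notes is how far C3-C4 and O6-C9 have come at the saddle point, and where that places the step among its own kind.

A bond's progress is the share made of its change in Wiberg bond order from end to end of the path; the energies, electronic, in the gas phase, at B3LYP-D3(BJ)/def2-SVP, count from the complex of the two partners. The step has a barrier of 18.0 kcal/mol and a reaction energy of -30.1 kcal/mol. At the saddle point C3-C4 measures 2.11 Å (bond order 0.46) and O6-C9 measures 2.35 Å (bond order 0.25). There the two forming bonds have come 36% of their way on the mean; in its class, 299 steps computed alike, the median is 37% and eight of ten lie between 33% and 39%: this step lies inside that span. Up to a reaction energy of -30.6 kcal/mol, their median, these steps make up the more downhill half, with saddle points at a median of 36%; the other half at 38%: in this class the bonds have come less far at the saddle points of the more downhill steps; this step is of the less downhill half. Three classes, computed alike and ordered by their median reaction energies, each with that median and, behind it, the median of how far the bonds have come at its saddle points: 196 steps of the kind a retro-Diels-Alder loss of dinitrogen from the bicyclic adduct of an azine and an alkene: -35.2 kcal/mol, 39%; this step's own class, 299 steps: -30.6 kcal/mol, 37%; 333 steps of the kind a cheletropic loss of carbon monoxide from a cyclic ketone to a diene: +28.4 kcal/mol, 58%. In this step's class the bonds have come within 4 points of the class's median in eight of ten or more of the steps: so much to allow for on a next step of the class; less far the more downhill that next step is. The def2-SVP basis is too small for the bonds of oxidised sulfur. On the same geometries the more reliable ωB97M-V/def2-TZVP gives this step a barrier of 26.0 kcal/mol and a reaction energy of -26.5 kcal/mol. At ωB97M-V/def2-TZVP the median reaction energy for this step's class would be about -27 kcal/mol in place of -30.6 kcal/mol.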